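`CC[N+:3](=[CH2:8])[O-:9].C[N:5]=[CH2:2]`

Five reacting atoms make the ring I have to watch: C8, N3, O9, N5 and C2. I write the reaction down as drawn: `CC[N+:3](=[CH2:8])[O-:9].C[N:5]=[CH2:2]>>CC[N:3]1[CH2:8][CH2:2][N:5](C)[O:9]1`.

As drawn, from left to right, this step is a 1,3-dipolar cycloaddition of a nitrone to an imine. This way round is computed here as a rival to the other one; whether partners of these two kinds take it in an experiment is not said here.

I take the nitrone apart, `CC[N+:3](=[CH2:8])[O-:9]`. N3 carries the ethyl group and a formal positive charge. O9 carries a formal negative charge. C8 is a methylene end, double-bonded to N3. Now the imine, `C[N:5]=[CH2:2]`. N5 carries a methyl group. C2 is its methylene end, double-bonded to N5.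

I join the two partners. C8 meets C2, and O9 meets N5. So two bonds form: C8-C2 and O9-N5. C8-N3 drops to a single bond. C2-N5 drops to a single bond. N3-O9 is single on both sides as drawn, and I keep it in view. The drawn result is `CC[N:3]1[CH2:8][CH2:2][N:5](C)[O:9]1`. That is a ring of five atoms, with both formal charges gone. N3 now holds the ethyl group, C8 and O9. N5 holds the methyl group, C2 and O9. So O9 stands between two nitrogens, and C8 and C2 form the carbon edge of the ring. The transition state computed here is the endo one: the methyl group on N5 points to the side of N3.

That is all the drawing tells me. Now I need numbers, and I fix their terms. Unless something else is named, an energy here is an electronic energy at B3LYP-D3(BJ)/def2-SVP in the gas phase, and a barrier is counted from the complex of the two partners. The bond orders are of Wiberg's kind, in the IAO basis.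

I walk the path from the reactant end. The distances to read are C8-C2 and O9-N5. At 24% of the stretch of the path in which the bonds change the electronic energy at B3LYP-D3(BJ)/def2-SVP in the gas phase is 16.5 kcal/mol above the complex of the two partners, with C8-C2 at 2.33 Å (bond order 0.16), O9-N5 at 2.43 Å (0.10).

How high is the climb that joins C8 to C2 and O9 to N5? The computed climb comes out as a barrier of 25.3 kcal/mol in electronic energy above the complex of the two partners at B3LYP-D3(BJ)/def2-SVP in the gas phase. Beside it stands a barrier of 29.6 kcal/mol in electronic energy above the complex of the two partners at ωB97M-V/def2-TZVP//B3LYP-D3(BJ)/def2-SVP in the gas phase. The path runs in one stage.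

Where does the transition state lie? The transition state lies at 52% of the stretch of the path in which the bonds change.

How far have C8-C2 and O9-N5 come there? The two forming bonds have made 46% of their change in bond order at the transition state, on average: by that measure (under 40% early, over 60% late) it is central; where it lies on the way, in per cent of the stretch, is another measure.

I go back to C8-C2 and O9-N5 at that point. At 52% of the stretch of the path in which the bonds change the electronic energy at B3LYP-D3(BJ)/def2-SVP in the gas phase is 25.3 kcal/mol above the complex of the two partners, with C8-C2 at 1.90 Å (bond order 0.56), O9-N5 at 2.23 Å (0.32).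

At 52% of that stretch the path is not yet at its end: the energy there lies 16.5 kcal/mol above the minimum at the product end of the path. The calculation gives a reaction energy of 8.8 kcal/mol in electronic energy between the minima at the two ends of the path at B3LYP-D3(BJ)/def2-SVP in the gas phase.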